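In `CC[C:4](CC#N)([CH2:6]C)[Se@@:8](C)=[O:3]>>CC/[C:4](CC#N)=[CH:6]/C.C[Se:8][OH:3]`, C4 carries Se8, an ethyl group, a cyanomethyl group and C6, the methylene of another ethyl group. Se8 carries a methyl group and O3, and H6 is one of the hydrogens on C6.

What has to change? H6-O3 forms, while H6-C6 and C4-Se8 break. C6-C4 rises to a double bond, and Se8-O3 drops to a single bond.

As drawn, from left to right, this step is a selenoxide syn elimination.

How easy should this be? The forecaster reasoned that O3 was basic enough to take H6 easily, and that the carbon-selenium bond was weak. The forecaster argued that this weak bond and the polar selenium-oxygen bond were traded for a strong bond between O3 and H6 and a new pi bond. The forecaster concluded that the barrier would be easy to cross and that the reaction would be moderately downhill.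

How high is the saddle point? Unless something else is named, an energy here is an electronic energy at ωB97M-V/def2-TZVP on geometries from B3LYP-D3(BJ)/def2-SVP in the gas phase and a barrier is counted from the reactant at its lowest located minimum. Reaching the saddle point takes a 28.2 kcal/mol barrier above the reactant at its lowest located minimum, in electronic energy at ωB97M-V/def2-TZVP//B3LYP-D3(BJ)/def2-SVP in the gas phase. The blind forecast of 19.0 kcal/mol for the barrier in electronic energy above the reactant at its lowest located minimum at ωB97M-V/def2-TZVP//B3LYP-D3(BJ)/def2-SVP in the gas phase was 9.2 kcal/mol too low.

What does each kind of energy make of that climb? The first correction yields a 24.9 kcal/mol barrier above the reactant at its lowest located minimum, in electronic energy with zero-point energy at ωB97M-V/def2-TZVP//B3LYP-D3(BJ)/def2-SVP in the gas phase. Next comes a 24.9 kcal/mol barrier above the reactant at its lowest located minimum, in enthalpy at ωB97M-V/def2-TZVP//B3LYP-D3(BJ)/def2-SVP in the gas phase. The step then shows a 24.4 kcal/mol barrier above the reactant at its lowest located minimum, in free energy (harmonic, 1 atm) at ωB97M-V/def2-TZVP//B3LYP-D3(BJ)/def2-SVP in the gas phase.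

The treatment of low modes after Grimme gives each vibration an entropy between that of a harmonic oscillator and that of a free rotor, closer to the rotor the softer the vibration, while zero-point energy and enthalpy stay harmonic. With that treatment the saddle point stands at a 24.6 kcal/mol barrier above the reactant at its lowest located minimum, in free energy (low modes after Grimme, 1 atm) at ωB97M-V/def2-TZVP//B3LYP-D3(BJ)/def2-SVP in the gas phase.

And the standard state? The harmonic treatment gives a 24.4 kcal/mol barrier above the reactant at its lowest located minimum, in free energy (harmonic, 1 M) at ωB97M-V/def2-TZVP//B3LYP-D3(BJ)/def2-SVP in the gas phase. The treatment of the soft vibrations gives a 24.6 kcal/mol barrier above the reactant at its lowest located minimum, in free energy (low modes after Grimme, 1 M) at ωB97M-V/def2-TZVP//B3LYP-D3(BJ)/def2-SVP in the gas phase.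

Where does the count start? Everything so far begins at the reactant in its best arrangement. The minimum at the reactant end of the path is a starting point of its own. Counted from there, the path shows a 25.6 kcal/mol barrier above the minimum at the reactant end of the path, in electronic energy at ωB97M-V/def2-TZVP//B3LYP-D3(BJ)/def2-SVP in the gas phase.

Where does the step lead? The calculation finds a reaction energy of -6.9 kcal/mol between the minima at the two ends of the path, in electronic energy at ωB97M-V/def2-TZVP//B3LYP-D3(BJ)/def2-SVP in the gas phase. The geometry method yields a reaction energy of -8.9 kcal/mol between the minima at the two ends of the path, in electronic energy at B3LYP-D3(BJ)/def2-SVP in the gas phase. The products reach a reaction energy of 1.9 kcal/mol between the separate, relaxed molecules of the two sides, in electronic energy at ωB97M-V/def2-TZVP//B3LYP-D3(BJ)/def2-SVP in the gas phase. The blind forecast of -8.0 kcal/mol for the reaction energy in electronic energy between the separate, relaxed molecules of the two sides at ωB97M-V/def2-TZVP//B3LYP-D3(BJ)/def2-SVP in the gas phase was 9.9 kcal/mol too low.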